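The first partner, `C[C:3]#[N+:4][N-:5]c1ccccc1`, is a chain of three reacting atoms. C3 carries a methyl group and is drawn with a triple bond to N4, which holds the formal positive charge. N5 holds the formal negative charge and carries the phenyl ring. The second partner, `C[C:9]#[C:7]C(F)(F)F`, is an alkyne: C9 bears a methyl group and C7 bears the trifluoromethyl group.

The product `C[c:3]1[n:4][n:5](-c2ccccc2)[c:7](C(F)(F)F)[c:9]1C` is a ring of five atoms as drawn. To close it, C3-C9 forms and N5-C7 forms. So the methyl-bearing carbon of the alkyne is joined to the methyl-bearing carbon of the chain, and the carbon with the trifluoromethyl group ends up next to the nitrogen with the phenyl ring. In the drawn product the two triple bonds of the partners are gone.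

Three things are open. Where on the path does the transition state lie? How high is it? And how do the two new bonds stand relative to each other as the ring closes?

Two conventions come in at this place. For the bonds, charges are IAO charges and bond orders are Wiberg bond orders in the IAO basis. For the energies, unless something else is named, an energy here is an electronic energy at B3LYP-D3(BJ)/def2-SVP in the gas phase, and a barrier is counted from the complex of the two partners.

Where is the top of the climb? In the calculation, the transition state lies at 19% of the stretch of the path in which the bonds change. As for its character, judged by how far the bond changes have come, the transition state is early.

What do the two contacts between the partners look like at that place? The computed path has this point: 19% into the stretch of the path in which the bonds change, the electronic energy at B3LYP-D3(BJ)/def2-SVP in the gas phase stands at 8.1 kcal/mol above the complex of the two partners; C3-C9 is 2.34 Å long (bond order 0.21), N5-C7 is 2.45 Å long (0.16).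

Which of the two contacts has come further there? According to the bond orders, C3-C9 and N5-C7 are about equally far along at the transition state.

How high is the climb, then? The path's own level gives an 8.1 kcal/mol barrier in electronic energy above the complex of the two partners at B3LYP-D3(BJ)/def2-SVP in the gas phase. A single-point energy on the same geometries yields a 9.7 kcal/mol barrier in electronic energy above the complex of the two partners at ωB97M-V/def2-TZVP//B3LYP-D3(BJ)/def2-SVP in the gas phase.

Does the ring close in one go, or is there a pause on the way? The answer of the calculation is that along the path the bonds change in one stage.

At which places along the way does each new bond reach its midpoint? For the carbon-carbon contact, C3-C9 is half changed at 43% of the stretch of the path in which the bonds change. For the nitrogen-carbon contact, N5-C7 is half changed at 56% of that stretch.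

What remains to look at is the product end of the stretch: the lengths of the two new ring bonds, their bond orders, and where the energy stands relative to the complex. There, 98% into the stretch of the path in which the bonds change, the electronic energy at B3LYP-D3(BJ)/def2-SVP in the gas phase stands at 75.6 kcal/mol below the complex of the two partners; C3-C9 is 1.44 Å long (bond order 1.22), N5-C7 is 1.46 Å long (1.13).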